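Take the step as drawn: `C[S@@:7](=O)[O:3][CH2:8][C:2](c1ccccc1)=[CH2:4]>>C[S@:7](=O)([CH2:4][C:2](c1ccccc1)=[CH2:8])=[O:3]`. S7 carries a methyl group, a doubly bonded oxygen and O3. O3 is tied to the methylene carbon C8, and C8 stands on C2. C2 bears the phenyl ring and a double bond to the terminal methylene C4. The step drawn here, read from left to right, is a [2,3] rearrangement of an allyl sulfinate to an allyl sulfone. What has to change? C4-S7 forms and C8-O3 breaks. C2-C8 rises to a double bond, C4-C2 drops to a single bond, and O3-S7 rises to a double bond. At the transition state the reacting atoms form a ring of five atoms.

What should one expect from these structures alone? The forecaster reasoned that the shift was allowed by symmetry. It thought that the carbon-oxygen bond would have to stretch a good deal at the saddle point. It reasoned that the phenyl group on C2 would neither help nor hinder the climb much. The forecaster expected a downhill step because the sulfone would carry two strong sulfur-oxygen bonds and a new sulfur-carbon bond. It assumed that conjugation of the alkene with the phenyl group would cancel between the two sides.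

A sceptic first asks what any number is meant to count. Energies are given in electronic energy at ωB97M-V/def2-TZVP//B3LYP-D3(BJ)/def2-SVP in the gas phase, unless something else is named, and a barrier is counted from the reactant at its lowest located minimum. How high, then, is the climb? The calculation finds a 36.5 kcal/mol barrier in electronic energy above the reactant at its lowest located minimum at ωB97M-V/def2-TZVP//B3LYP-D3(BJ)/def2-SVP in the gas phase. The blind forecast of 28.0 kcal/mol for the barrier in electronic energy above the reactant at its lowest located minimum at ωB97M-V/def2-TZVP//B3LYP-D3(BJ)/def2-SVP in the gas phase was 8.5 kcal/mol too low.

Does the starting point matter? The path begins at a minimum of its own. From there the saddle point carries a 36.1 kcal/mol barrier in electronic energy above the minimum at the reactant end of the path at ωB97M-V/def2-TZVP//B3LYP-D3(BJ)/def2-SVP in the gas phase.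

Does the number move with the level? The barrier in electronic energy above the reactant at its lowest located minimum in the gas phase, always with the saddle point and the minima on both sides as optimised at B3LYP-D3(BJ)/def2-SVP, comes to 36.1 kcal/mol at B3LYP-D3(BJ)/def2-SVP, 38.1 kcal/mol at M06-2X/def2-TZVP, 37.6 kcal/mol at PBE0-D3(BJ)/def2-SVP, 35.4 kcal/mol at ωB97X-D/def2-TZVP and 36.5 kcal/mol at ωB97M-V/def2-TZVP. Each of these can be held against the level of the geometry. Set against B3LYP-D3(BJ)/def2-SVP, M06-2X/def2-TZVP//B3LYP-D3(BJ)/def2-SVP raises the barrier, counted from the reactant at its lowest located minimum, by 2.0 kcal/mol, both in electronic energy in the gas phase. Likewise, set against B3LYP-D3(BJ)/def2-SVP, PBE0-D3(BJ)/def2-SVP//B3LYP-D3(BJ)/def2-SVP raises the barrier, counted from the reactant at its lowest located minimum, by 1.5 kcal/mol, both in electronic energy in the gas phase. The third comparison remains: set against B3LYP-D3(BJ)/def2-SVP, ωB97X-D/def2-TZVP//B3LYP-D3(BJ)/def2-SVP moves the barrier, counted from the reactant at its lowest located minimum, by 0.7 kcal/mol, which counts as about the same, both in electronic energy in the gas phase.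

What of the medium? Two continuum models of each of two solvents address that. For the first solvent, going from the gas phase to a conductor-like polarizable continuum model of toluene at B3LYP-D3(BJ)/def2-SVP, in electronic energy, lowers the barrier, counted from the reactant at its lowest located minimum, by 2.1 kcal/mol. Then going from the gas phase to the SMD (solvation model based on density) continuum model of toluene at B3LYP-D3(BJ)/def2-SVP, in electronic energy, lowers the barrier, counted from the reactant at its lowest located minimum, by 1.6 kcal/mol. For the second solvent, going from the gas phase to a conductor-like polarizable continuum model of acetonitrile at B3LYP-D3(BJ)/def2-SVP, in electronic energy, lowers the barrier, counted from the reactant at its lowest located minimum, by 4.0 kcal/mol. Then going from the gas phase to the SMD (solvation model based on density) continuum model of acetonitrile at B3LYP-D3(BJ)/def2-SVP, in electronic energy, lowers the barrier, counted from the reactant at its lowest located minimum, by 3.6 kcal/mol.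

Where does the step lead? The step ends with a reaction energy in electronic energy between the minima at the two ends of the path at ωB97M-V/def2-TZVP//B3LYP-D3(BJ)/def2-SVP in the gas phase that comes to -11.4 kcal/mol. The path also has a reaction energy in electronic energy between the minima at the two ends of the path at B3LYP-D3(BJ)/def2-SVP in the gas phase that comes to 2.2 kcal/mol. Next comes a reaction energy in electronic energy between the separate, relaxed molecules of the two sides at ωB97M-V/def2-TZVP//B3LYP-D3(BJ)/def2-SVP in the gas phase that comes to -11.1 kcal/mol. The blind forecast of -23.0 kcal/mol for the reaction energy in electronic energy between the separate, relaxed molecules of the two sides at ωB97M-V/def2-TZVP//B3LYP-D3(BJ)/def2-SVP in the gas phase was 11.9 kcal/mol too low.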